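`[CH2:2]=[NH+:5][CH2-:4].CC/[CH:3]=[CH:9]/C>>CC[C@@H:3]1[CH2:4][NH:5][CH2:2][C@H:9]1C`

`[CH2:2]=[NH+:5][CH2-:4].CO/[CH:3]=[CH:9]/C>>CO[C@@H:3]1[CH2:4][NH:5][CH2:2][C@H:9]1C`

The two reactions shown share their class: either one, taken from left to right as drawn, is a 1,3-dipolar cycloaddition of an azomethine ylide to an alkene.

Both reactions have the same azomethine ylide on the left-hand side, with a C2-N5 double bond, a positive charge on N5 and a negative charge on C4; each pairs it with an alkene whose double bond joins C3 and C9, with a methyl group on C9. The right-hand side of each holds one neutral molecule, a saturated five-membered ring of C2, N5, C4, C3 and C9, with both formal charges gone. Two new bonds stand there, C2-C9 and C4-C3. The C2-N5 bond drops to a single bond, and the C9-C3 bond drops to a single bond. The changed group stands on C3, an atom whose bonds change: the ethyl member carries an ethyl group there, the methoxy member a methoxy group bonded through its oxygen. On the right-hand side the group sits on C3 as well, a ring carbon between C4 and C9.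

Both reaction energies are defined alike: the difference between the separate, relaxed molecules of the two sides, with the left-hand side subtracted; which member has the lower, that is the more negative, reaction energy is said only for differences above 1.0 kcal/mol; what is compared throughout is the electronic reaction energy in the gas phase; at neither level is a structure relaxed again: reactants and products stand as optimised at B3LYP-D3(BJ)/def2-SVP.

For the reaction energy at B3LYP-D3(BJ)/def2-SVP the calculation returns -64.8 kcal/mol for the ethyl member and -62.5 kcal/mol for the methoxy member; the two differ by 2.3 kcal/mol, with the ethyl member the lower.

At ωB97M-V/def2-TZVP the ethyl member shows a reaction energy of -71.5 kcal/mol, the methoxy member one of -70.7 kcal/mol: a difference of 0.8 kcal/mol, too close to call.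

On paper, the methoxy member's reaction forwards and the ethyl member's backwards add up to an exchange, whose energy is the methoxy member's reaction energy less the ethyl member's.

The ethyl member's reaction energy shifts by -6.7 kcal/mol between B3LYP-D3(BJ)/def2-SVP and ωB97M-V/def2-TZVP; the methoxy member's shifts by -8.2 kcal/mol: the difference goes from +2.3 kcal/mol to +0.8 kcal/mol, a change of 1.5 kcal/mol.

For this class the count runs over 603 pairs, which draw on 487 reactions: the median sizes are 6.5 kcal/mol for the shift of a reaction energy and 0.8 kcal/mol for the change of a difference; in eight pairs out of ten the change stays at 1.4 kcal/mol or less; of 488 pairs with a lower member at B3LYP-D3(BJ)/def2-SVP, that member is still the lower at ωB97M-V/def2-TZVP in 442, the other one in 2, and the call is too close in 44; this pair is one of the pairs counted for the class.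

In the case of one more pair from this class, the difference at B3LYP-D3(BJ)/def2-SVP is kept as the estimate at ωB97M-V/def2-TZVP, with 1.4 kcal/mol either way covering eight cases out of ten; the ranking is kept in 442 of 488 ranked pairs; one reaction energy alone shifts by 6.5 kcal/mol in the median, at least double the 0.8 kcal/mol of a difference; what is measured is the change of level, not the error of either level.

This pair: a change of 1.5 kcal/mol in the difference, outside the 1.4 kcal/mol that covers eight pairs in ten; and a ranking is possible at B3LYP-D3(BJ)/def2-SVP (the ethyl member lower) but not at ωB97M-V/def2-TZVP.

How often such an estimate holds was counted on some computed cases of the class; for further cases it may hold less often.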